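What exactly is drawn here? The diene `c1ccc(O/[CH:1]=[CH:5]/[CH:9]=[CH2:6])cc1` bears a phenoxy group on its end carbon C1, while its other end, C6, is a methylene end with no substituent. C5 and C9 stand between them and carry hydrogen alone. The partner `FC[CH:2]=[O:7]` is an aldehyde: C2 bears a fluoromethyl group and a hydrogen, and it is double-bonded to O7.

What must happen to these two molecules? A ring of six atoms closes from C1, C5, C9, C6, C2 and O7, and two pairings can do that. In the meta pairing C6-C2 and C1-O7 form, and C1 ends up holding two oxygens. In the ortho pairing C1-C2 and C6-O7 form, and the phenoxy and fluoromethyl groups stand on neighbouring ring carbons. In either pairing C5-C9 rises to a double bond and C1-C5, C9-C6 and C2-O7 drop to single bonds. Each pairing then runs by two names. The meta pairing gives `FC[C@@H]1CC=C[C@@H](Oc2ccccc2)O1` on the exo path and `FC[C@H]1CC=C[C@@H](Oc2ccccc2)O1` on the endo path. The ortho pairing gives `FC[C@@H]1OCC=C[C@H]1Oc1ccccc1` on the exo path and `FC[C@H]1OCC=C[C@H]1Oc1ccccc1` on the endo path.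

What would one expect from these drawings alone? The forecaster reasoned that the phenoxy group on C1 would push the largest coefficient of the diene's donor orbital onto C6. It reasoned that the carbonyl would accept mainly at C2. It thought that C1 would be the less nucleophilic carbon in the ortho pairing. The forecaster expected that both meta paths would lie well below both ortho paths. The forecaster thought that the endo arrangement would bring a small electrostatic gain in the meta pair. The forecaster expected that endo meta would lie slightly below exo meta. It reasoned that the endo ortho path would tuck the fluoromethyl group beside the phenoxy group. The forecaster expected that exo ortho would lie below endo ortho.

Energies now need a convention: the setting, unless another is named: electronic energy, ωB97M-V/def2-TZVP//B3LYP-D3(BJ)/def2-SVP, the gas phase, with a barrier measured from the separated molecules. On the sequence of the four paths, the blind forecast that the barriers would rise in the order the endo meta path, the exo meta path, the exo ortho path and the endo ortho path does not hold: in rising order of the barrier in electronic energy above the separated molecules at ωB97M-V/def2-TZVP//B3LYP-D3(BJ)/def2-SVP in the gas phase: the endo meta path, 13.9 kcal/mol; the exo meta path, 16.3 kcal/mol; the endo ortho path, 25.2 kcal/mol; the exo ortho path, 27.0 kcal/mol.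

What does the choice of endo or exo amount to inside the meta pairing? The endo meta path is favoured over the exo meta path, of the paths computed. In numbers, the barrier in electronic energy above the separated molecules at ωB97M-V/def2-TZVP//B3LYP-D3(BJ)/def2-SVP in the gas phase of the endo meta path lies 2.4 kcal/mol below that of the exo meta path. Across the pairings, the barrier in electronic energy above the separated molecules at ωB97M-V/def2-TZVP//B3LYP-D3(BJ)/def2-SVP in the gas phase of the endo meta path lies 11.3 kcal/mol below that of the endo ortho path.

How much of this hangs on the method? The method used for the geometries gives a barrier of 7.5 kcal/mol in electronic energy above the separated molecules at B3LYP-D3(BJ)/def2-SVP in the gas phase on the endo meta path. It gives a barrier of 10.0 kcal/mol in electronic energy above the separated molecules at B3LYP-D3(BJ)/def2-SVP in the gas phase on the exo meta path. For the ortho pairing it gives a barrier of 18.6 kcal/mol in electronic energy above the separated molecules at B3LYP-D3(BJ)/def2-SVP in the gas phase on the endo ortho path. It also gives a barrier of 20.3 kcal/mol in electronic energy above the separated molecules at B3LYP-D3(BJ)/def2-SVP in the gas phase on the exo ortho path.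

A measure has to be fixed next: the bond orders are of Wiberg's kind, in the IAO basis and the charges are IAO charges, at B3LYP-D3(BJ)/def2-SVP. How far have the new bonds come at each saddle point? The two forming bonds have made 36% of their change in bond order on average at the transition state of the exo meta path, and the two forming bonds have made 36% of their change in bond order on average at the transition state of the endo meta path. The ortho pairing has its own figures: the two forming bonds have made 42% of their change in bond order on average at the transition state of the exo ortho path, and the two forming bonds have made 43% of their change in bond order on average at the transition state of the endo ortho path. In terms of position along the path, the transition state of the exo meta path is early, and the transition state of the endo meta path is early. Likewise, the transition state of the exo ortho path is central, and the transition state of the endo ortho path is central.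

Do the two new bonds change evenly? In rising order of the synchronicity at the transition state: the endo meta path, 0.58, and the exo meta path, 0.61, about the same; the endo ortho path, 0.95, and the exo ortho path, 0.98, about the same. Which bond carries the change on the meta paths? At the transition state of the exo meta path, C1-O7 is less advanced than C6-C2, and C6-C2 is further along than C1-O7 at the transition state of the endo meta path. C1-C2 and C6-O7 are about equally far along at the transition state of the exo ortho path.

What do the two atoms of the carbonyl carry at the saddle point? In rising order of the charge on C2 at the transition state: the exo ortho path, 0.12 e, and the endo ortho path, 0.13 e, about the same; the exo meta path, 0.16 e, and the endo meta path, 0.17 e, about the same. In rising order of the charge on O7 at the transition state: the endo meta path, -0.53 e, and the exo meta path, -0.52 e, about the same; the endo ortho path, -0.44 e, and the exo ortho path, -0.42 e, about the same.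

Does the charge on C2 go along with the barrier here?

Among the four paths, in every pair that differs in both, the lower barrier in electronic energy above the separated molecules at ωB97M-V/def2-TZVP//B3LYP-D3(BJ)/def2-SVP in the gas phase goes with the more positive charge on C2 at the transition state; in two further pairs the barrier differs though that charge does not.

Now the reaction energies. In rising order of the reaction energy in electronic energy between the separate, relaxed molecules of the two sides at ωB97M-V/def2-TZVP//B3LYP-D3(BJ)/def2-SVP in the gas phase: the exo meta path, -36.3 kcal/mol, and the endo meta path, -35.4 kcal/mol, about the same; the exo ortho path, -27.9 kcal/mol; the endo ortho path, -25.7 kcal/mol.

Does the reaction energy go along with the barrier here?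

Among the four paths, in four of the five pairs that differ in both, the lower barrier in electronic energy above the separated molecules at ωB97M-V/def2-TZVP//B3LYP-D3(BJ)/def2-SVP in the gas phase goes with the lower reaction energy between the separate, relaxed molecules of the two sides, in the other one with the higher; in one further pair the barrier differs though the reaction energy does not.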